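Notes to self, starting from the drawing. In the ring of `COC[c:5]1nc[cH:7][n:9][n:8]1`, C5 carries a methoxymethyl group and is bonded to N8 and to a ring nitrogen with no label; C7 carries a hydrogen and is bonded to N9. The other molecule, `[CH:3]#[C:2]C(C)(C)F`, is a terminal alkyne: C3 carries a hydrogen, and C2 carries a carbon that bears one fluorine and two methyl groups. The whole step as drawn: `COC[c:5]1nc[cH:7][n:9][n:8]1.CC(C)(F)[C:2]#[CH:3]>>COC[c:5]1nc[cH:7][c:2](C(C)(C)F)[cH:3]1.[N:9]#[N:8]`. As drawn, from left to right, this step is a Diels-Alder reaction of a triazine or pyridazine with an alkyne in which dinitrogen leaves in the same kinetic step. From the saddle point the path followed at this level leads down to the aromatic ring and dinitrogen; at the bicyclic adduct's geometry, far below the saddle point, it crosses a nearly flat shelf, falling only a little, without stopping at a minimum: on this path cycloaddition and loss of dinitrogen are one step.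

The ring on the left is a triazine: six members, three of them nitrogen, two of those nitrogens neighbours. On the right stand two molecules, `COC[c:5]1[cH:3][c:2](C(C)(C)F)[cH:7]cn1` and `[N:9]#[N:8]`. The one is a pyridine, a six-membered ring with a single nitrogen. The other is dinitrogen, made up of N8 and N9 and held by a triple bond. Two bonds are new on the product side. C5-C3 joins the ring carbon with the methoxymethyl group to the alkyne carbon with the hydrogen; C7-C2 joins the ring carbon with the hydrogen to the alkyne carbon with the fluorine-bearing substituent. Two bonds are gone, C5-N8 and N9-C7, the links that tied the nitrogen pair into the triazine. C2 and C3, joined by a triple bond in the alkyne, stand side by side in the new ring, which runs C5, C3, C2, C7, an unlabelled carbon and the unlabelled nitrogen.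

A reaction energy is the difference between the separate, relaxed molecules of the two sides; all energies are electronic energies in the gas phase; the geometries come from B3LYP-D3(BJ)/def2-SVP and stay the same at both levels. For this step the calculation gives a reaction energy of -104.8 kcal/mol at M06-2X/def2-TZVP and of -105.8 kcal/mol at ωB97M-V/def2-TZVP: the reaction energy shifts by -1.0 kcal/mol. Among the 296 steps counted for this class, the median shift is -1.4 kcal/mol, with eight of ten between -1.8 kcal/mol and -0.9 kcal/mol; this step, one of those counted, lies inside that span. Given a further step of the class, the reaction energy at ωB97M-V/def2-TZVP is estimated as the one at M06-2X/def2-TZVP less 1.4 kcal/mol; 0.5 kcal/mol is the margin, that span's farthest reach from its median; it is the shift's spread that the margin measures: how near either level comes to the true value is another matter. For this step the rule yields -104.8 kcal/mol less 1.4 kcal/mol, that is -106.2 kcal/mol; at ωB97M-V/def2-TZVP the calculation gives -105.8 kcal/mol, 0.4 kcal/mol away, inside the margin; taken over unchanged, the value at M06-2X/def2-TZVP would lie 1.0 kcal/mol from the one at ωB97M-V/def2-TZVP.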